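In `O=C[C:3](=[CH2:1])[CH2:6][N:2]=[N+:4]=[N-:8]>>O=C[C:3]([CH2:1][N:8]=[N+:4]=[N-:2])=[CH2:6]`, N8-C1 has to be made and N2-C6 has to be broken.

As drawn, from left to right, this step is a [3,3]-sigmatropic shift of an allylic azide (Winstein rearrangement). The molecules on the two sides of this step are the same, though atoms have changed places: the step is degenerate.

On the left stands one molecule in which C3 carries the aldehyde group, a double bond to the methylene end C1, and a single bond to the methylene carbon C6. C6 holds the azide through N2. The azide chain runs N2, N4, N8, with the positive formal charge on the middle atom N4 and the negative one on the end atom N8. C3-C1 drops to a single bond, and C6-C3 rises to a double bond. On the right, C1 holds the azide through N8, N2 is the end atom with the negative formal charge, and C6 is the methylene end.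

Nothing was optimised in a solvent model: the gas-phase geometries are kept, and the energy in such a model is computed on them as they are; each barrier stands above the reactant at its lowest located minimum; the level is B3LYP-D3(BJ)/def2-SVP throughout, and the kind of energy is electronic. This step's barrier stands at 27.6 kcal/mol in the gas phase and at 26.6 kcal/mol in a conductor-like polarizable continuum model of toluene: a change of -1.0 kcal/mol. Among the steps counted for the class, 140 in all, the same change of medium shifts the barrier by -0.9 kcal/mol in the median, and by -1.4 kcal/mol to -0.4 kcal/mol in eight of ten; this step, itself counted, lies within that span. As for a further step of this class, its barrier in the gas phase less 0.9 kcal/mol stands for the one in the conductor-like model of toluene, in most cases within 0.5 kcal/mol (so far does the span reach from its median); what the margin covers is the shift's spread among the counted steps, not a model's error; with 0.5 kcal/mol of margin on 0.9 kcal/mol, eight cases of ten share the sign of the shift, while its size runs from -1.4 kcal/mol to -0.4 kcal/mol. On the present step 27.6 kcal/mol less 0.9 kcal/mol comes out at 26.7 kcal/mol; the barrier computed in the conductor-like model of toluene is 26.6 kcal/mol, so that 0.1 kcal/mol lies between the two, inside the margin; had nothing been taken off, 1.0 kcal/mol would lie between the two.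

How often such an estimate holds was counted on some computed cases of the class; for further cases it may hold less often.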